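`FC(F)(F)[C:3]#[N+:2][O-:1].C[C:4](F)=[CH2:6]`

For the step drawn here, which atoms of the two molecules become bonded, and where does its barrier stand among steps of its class? The trifluoromethyl group sits on C3 of the nitrile oxide `[O-:1][N+:2]#[C:3]C(F)(F)F`, and C3 is bonded to N2, which carries O1. The alkene `[CH2:6]=[C:4](C)F` has two different ends: C4 bears a fluorine and a methyl group, while C6 is a methylene end with two hydrogens. The reaction as drawn is `FC(F)(F)[C:3]#[N+:2][O-:1].C[C:4](F)=[CH2:6]>>C[C@@:4]1(F)[C:3](C(F)(F)F)=[N:2][O:1][CH2:6]1`. As drawn, from left to right, this step is a 1,3-dipolar cycloaddition of a nitrile oxide to an alkene.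

In the nitrile oxide, N2 carries a formal positive charge and O1 a formal negative charge, and N2 is joined to C3 by a triple bond. In the alkene, C4 and C6 are joined by a double bond. Two bonds form, one at each end of the alkene. At C4, the carbon with the fluorine and the methyl group, the new bond goes to C3: C3-C4 forms. At C6, the methylene end, the new bond goes to O1: O1-C6 forms. C3-N2, drawn as a triple bond in the nitrile oxide, is drawn as a double bond in the product, and C4-C6 drops to a single bond. At the saddle point the reacting atoms form a ring of five atoms.

The product holds a new five-membered ring and no formal charges. O1 now bears C6, and C4 bears four different substituents, which makes it a stereocentre, drawn as one configuration.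

Both barriers are electronic energies in the gas phase, counted from the separated molecules, on geometries from B3LYP-D3(BJ)/def2-SVP. 20.0 kcal/mol at M06-2X/def2-TZVP, 17.4 kcal/mol at ωB97M-V/def2-TZVP: this step's barrier moves by -2.6 kcal/mol between the two. In its class, 1,453 steps computed alike, the same change comes to -3.1 kcal/mol in the median and to between -3.7 kcal/mol and -2.2 kcal/mol in eight of ten: this step lies inside that span. In eight of ten or more of these steps the class's median, added to the barrier at M06-2X/def2-TZVP, gave the barrier at ωB97M-V/def2-TZVP to within 0.9 kcal/mol: on a next step of the class computed alike allow for that much. Held against this step: the sum, 16.9 kcal/mol, lies 0.5 kcal/mol from the barrier at ωB97M-V/def2-TZVP, 17.4 kcal/mol: inside the allowance.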